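`COC[C@H:6]([CH:7]=[CH2:9])[O:3][C:4](N(C)C)=[CH2:5]`

The job is one new bond and one lost bond: C5-C9 forms, joining the methylene end of the enamine-like unit to the terminal vinyl carbon, and O3-C6 breaks, freeing the allylic carbon from its oxygen. The starting material is `COC[C@H:6]([CH:7]=[CH2:9])[O:3][C:4](N(C)C)=[CH2:5]`. In it O3 links C6, which carries the vinyl group C7-C9 and the methoxymethyl arm, to C4, which carries the dimethylamino group and the methylene C5. The four bonds in between shuffle as the drawings show. C4-O3 rises to a double bond, giving the carbonyl of the amide. C6-C7 rises to a double bond, the new alkene. C5-C4 drops to a single bond, and C7-C9 drops to a single bond. What comes out is `COC/[CH:6]=[CH:7]\[CH2:9][CH2:5][C:4](N(C)C)=[O:3]`, an open-chain dimethylamide with the alkene moved one position along.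

At the saddle point the reacting atoms O3, C4, C5, C9, C7 and C6 form a ring of six atoms, and the calculation finds it as a boat.

How high is the climb to that boat, and how much heat does the amide give back? Any answer comes with its conventions attached: the level is B3LYP-D3(BJ)/def2-SVP in the gas phase and the energies are given in electronic energy, unless something else is named; a barrier is counted from the reactant at its lowest located minimum. For the climb at the geometry's own level the calculation gives a barrier of 23.9 kcal/mol in electronic energy above the reactant at its lowest located minimum at B3LYP-D3(BJ)/def2-SVP in the gas phase. The return on the product side is a reaction energy in electronic energy between the separate, relaxed molecules of the two sides at B3LYP-D3(BJ)/def2-SVP in the gas phase that comes to -31.4 kcal/mol.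

What do other levels make of the same step? All structures stay as optimised, and only the energies are taken anew. Keeping the basis set and changing the functional, the computed result is a barrier of 31.0 kcal/mol in electronic energy above the reactant at its lowest located minimum at ωB97X-D/def2-SVP//B3LYP-D3(BJ)/def2-SVP in the gas phase. As for the shift, going from B3LYP-D3(BJ)/def2-SVP to ωB97X-D/def2-SVP//B3LYP-D3(BJ)/def2-SVP, in electronic energy in the gas phase, raises the barrier, counted from the reactant at its lowest located minimum, by 7.1 kcal/mol. The amide side then shows a reaction energy in electronic energy between the separate, relaxed molecules of the two sides at ωB97X-D/def2-SVP//B3LYP-D3(BJ)/def2-SVP in the gas phase that comes to -33.0 kcal/mol.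

The remaining level changes the basis set as well, and there the step has a barrier of 30.1 kcal/mol in electronic energy above the reactant at its lowest located minimum at ωB97M-V/def2-TZVP//B3LYP-D3(BJ)/def2-SVP in the gas phase. Set against the starting level, going from B3LYP-D3(BJ)/def2-SVP to ωB97M-V/def2-TZVP//B3LYP-D3(BJ)/def2-SVP, in electronic energy in the gas phase, raises the barrier, counted from the reactant at its lowest located minimum, by 6.2 kcal/mol. For the product this last level yields a reaction energy in electronic energy between the separate, relaxed molecules of the two sides at ωB97M-V/def2-TZVP//B3LYP-D3(BJ)/def2-SVP in the gas phase that comes to -31.4 kcal/mol.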